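`O=C1CC[N+:3](=[CH2:1])[N-:5]1.CC(=O)OC[C:7]#[C:8]C`

Two bonds have to be made in this reaction, C1-C8 and N5-C7, and you can read both off the scheme: `O=C1CC[N+:3](=[CH2:1])[N-:5]1.CC(=O)OC[C:7]#[C:8]C>>CC(=O)OC[C:7]1=[C:8](C)[CH2:1][N:3]2CCC(=O)[N:5]21`. And what has to go? The scheme shows nothing coming apart entirely: C1-N3 drops to a single bond, and C7-C8 goes from triple to double.

Let us take the two molecules in turn. `[CH2:1]=[N+:3]1CCC(=O)[N-:5]1` is a five-membered ring. Its N3 carries the formal positive charge and a double bond to the methylene carbon C1, and its N5 carries the formal negative charge and is bonded to the carbonyl carbon. The other molecule, `CC(=O)OC[C:7]#[C:8]C`, has the triple bond between C7 and C8. C8 bears a methyl group, and C7 bears the methylene carbon that carries the ester group.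

Now look at the right side of the scheme. `CC(=O)OC[C:7]1=[C:8](C)[CH2:1][N:3]2CCC(=O)[N:5]12` has two five-membered rings. You can see that C1 is bonded to C8 and N5 to C7, and that C7-C8 is the double bond of the new ring.

The step drawn here, read from left to right, is a 1,3-dipolar cycloaddition of an azomethine imine to an alkyne. The path runs in one stage.

What do you want from the calculation? Two things above all: where the transition state lies, and how high the climb to it is. For everything that comes, keep in mind that what follows is electronic energy at B3LYP-D3(BJ)/def2-SVP in the gas phase, with each barrier counted from the complex of the two partners, wherever nothing else is named. Keep in mind too that by bond order is meant the Wiberg bond order in the IAO basis, by charge the IAO charge.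

So, walking along the path, where does the transition state lie? 34% of the stretch of the path in which the bonds change lies before the transition state. Look at the atom pairs C1 with C8 and N5 with C7. 34% into the stretch of the path in which the bonds change, the electronic energy at B3LYP-D3(BJ)/def2-SVP in the gas phase stands at 14.8 kcal/mol above the complex of the two partners; C1-C8 is 2.14 Å long (bond order 0.36), N5-C7 is 2.34 Å long (0.24).

How high is the climb? You get a barrier that comes to 14.8 kcal/mol in electronic energy above the complex of the two partners at B3LYP-D3(BJ)/def2-SVP in the gas phase. Beside it stands a barrier that comes to 18.2 kcal/mol in electronic energy above the complex of the two partners at ωB97M-V/def2-TZVP//B3LYP-D3(BJ)/def2-SVP in the gas phase.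

How far have the two forming bonds come at the transition state? Early or late is judged here by the bond orders: on average the two forming bonds have come 29% of their way at the transition state (early under 40%, late over 60%), which makes it early; the place on the way, in per cent of the stretch, is a second measure.

Stay with C1-C8 and N5-C7 as you move on along the path. 97% into the stretch of the path in which the bonds change, the electronic energy at B3LYP-D3(BJ)/def2-SVP in the gas phase stands at 32.2 kcal/mol below the complex of the two partners; C1-C8 is 1.53 Å long (bond order 0.98), N5-C7 is 1.52 Å long (0.97). From the point at 97% of that stretch the energy has 16.2 kcal/mol yet to fall to the minimum at the product end of the path. The path closes with a reaction energy that comes to -48.4 kcal/mol in electronic energy between the minima at the two ends of the path at B3LYP-D3(BJ)/def2-SVP in the gas phase.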